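The benzyl member: `c1ccc(C/[N:7]=[CH:1]/[CH:4]=[CH:8]\[O:6][SiH3:3])cc1>>c1ccc(C[N:7]([SiH3:3])/[CH:1]=[CH:4]\[CH:8]=[O:6])cc1`. The 1,3-dioxolan-2-yl member: `C1COC(/[N:7]=[CH:1]/[CH:4]=[CH:8]\[O:6][SiH3:3])O1>>C1COC([N:7]([SiH3:3])/[CH:1]=[CH:4]\[CH:8]=[O:6])O1`. Each of the two reactions drawn here, read from left to right, is a 1,5-shift of a silyl group from oxygen to nitrogen.

The single change between the two structures is the group on N7: a benzyl group in the benzyl member and a 1,3-dioxolan-2-yl group in the 1,3-dioxolan-2-yl member. The rest of the two reactants is identical. In each reactant, N7 is joined to C1 by a double bond, C1 to C4 by a single bond, C4 to C8 by a double bond and C8 to O6 by a single bond, and O6 carries the silyl group through Si3. Each molecule is an imine and a silyl enol ether in one open chain. In both reactions N7-Si3 forms and O6-Si3 breaks. In the same step N7-C1 drops to a single bond, C1-C4 rises to a double bond, C4-C8 drops to a single bond and C8-O6 rises to a double bond. The varied group sits directly on N7, an atom that gains a bond. In the benzyl member it is attached through a methylene carbon that bears a phenyl ring, and in the 1,3-dioxolan-2-yl member through the ring carbon between the two oxygen atoms of a five-membered ring. Each product is an aldehyde with C8 as its carbonyl carbon, and N7 in it bears Si3, C1 and the varied group.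

Both levels are asked on one set of geometries, optimised at B3LYP-D3(BJ)/def2-SVP; at 1.0 kcal/mol or less a gap counts as too close to call; both members' barriers are counted from the reactant at its lowest located minimum; the kind of energy and the medium stay the same throughout: electronic energy, in the gas phase. At M06-2X/def2-TZVP, the benzyl member has a barrier of 2.9 kcal/mol and the 1,3-dioxolan-2-yl member one of 20.1 kcal/mol; between the two lies a gap of 17.2 kcal/mol, the benzyl member being the lower. At ωB97M-V/def2-TZVP the barrier is 2.4 kcal/mol for the benzyl member and 18.8 kcal/mol for the 1,3-dioxolan-2-yl member: the two lie 16.4 kcal/mol apart, and the benzyl member has the lower barrier. Between M06-2X/def2-TZVP and ωB97M-V/def2-TZVP the two barriers move by -0.5 kcal/mol (the benzyl member) and -1.3 kcal/mol (the 1,3-dioxolan-2-yl member); the gap between the two, counted as the 1,3-dioxolan-2-yl member's barrier less the benzyl member's, changes from +17.2 kcal/mol to +16.4 kcal/mol, by 0.8 kcal/mol. Among 72 counted pairs that 62 reactions of the class form, a barrier's move has a median size of 1.3 kcal/mol, a gap's move one of 0.4 kcal/mol, and eight of ten gaps move by no more than 0.7 kcal/mol; where the gap is called at M06-2X/def2-TZVP, in 51 pairs, the order holds at ωB97M-V/def2-TZVP in 50, turns in none and is too close to call in 1; this pair is one of those counted. When a further pair of the class is taken up, what the gap is at M06-2X/def2-TZVP serves as the estimate at ωB97M-V/def2-TZVP, and 0.7 kcal/mol is what eight of ten keep within; against a gap's 0.4 kcal/mol, a barrier's own median move is 1.3 kcal/mol: twice as much or more; how true either level is lies outside these numbers. The gap of this pair moves by 0.8 kcal/mol, which lies beyond the 0.7 kcal/mol of eight in ten; the benzyl member has the lower barrier at M06-2X/def2-TZVP and at ωB97M-V/def2-TZVP alike: the order holds.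

How often such an estimate holds was counted on some computed cases of the class; for further cases it may hold less often.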